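For the step `c1cc(C)nc(n1)SC(c1nc2ccc[c:5](c2o1)[Cl:1])(F)F.c1ccn[n-:9]1>>c1(ccnc(SC(F)(c2oc3c(n2)ccc[c:5]3-[n:9]2cccn2)F)n1)C.[Cl-:1]`, what do the two changing bonds at C5 look like at the transition state, and what is the barrier?

What happens here is an attack by an anion on an aromatic carbon that bears a halogen.

Two bonds change: C5-N9 forms and C5-Cl1 breaks. The substrate has a six-membered carbon ring fused to a five-membered ring that holds one oxygen and one nitrogen. That five-membered ring carries a carbon with two fluorines, and this carbon is joined through sulfur to a methyl-bearing pyrimidine ring. C5 bears the chlorine, and one of its ring neighbours is the fusion carbon bonded to the ring oxygen. The pyrazolide is a five-membered ring with two adjacent nitrogens. Its formal negative charge stands on N9.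

Has C5-Cl1 stretched at the saddle point, and how close has N9 come? The reactant has C5-Cl1 at 1.73 Å at the reactant end, and the saddle point shows C5-N9 of length 1.86 Å and C5-Cl1 at 1.79 Å at the saddle point. For comparison, the product has C5-N9 at 1.41 Å in the path's last minimum.

How much bonding does each pair of atoms share there? For these numbers, the charges and the Wiberg bond orders were computed with GFN2-xTB. The computed saddle point has a C5-N9 bond order of 0.47 in the transition structure and a C5-Cl1 bond order of 0.90.

Which partner gives charge to which? The pyrazolide has given up charge at the transition state, and the substrate has taken up charge at the transition state.

How high is the barrier, then? For the energies, barriers start from the partners' complex, as gas-phase free energy (Grimme's treatment of low modes, 298 K, 1 atm), where nothing else is named. Behind both energies and geometries stands a neural network potential named OrbMol v2. The calculation puts the step at a barrier of 22.4 kcal/mol. The barrier rests on one initial conformer.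

And where does the step finish? For the products it gives a -32.0 kcal/mol reaction energy, from start to end of the path, where the products lie together as one complex. The potential was fitted to ωB97M-V/def2-TZVPD. To match DFT on steps of this kind, the energy of the saddle point was lowered by three tenths of a kcal/mol.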